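Notes to self on one fork. Both paths start from the same two molecules. One is `CC(C)/[CH:8]=[S+:5]/[O-:1]`: C8 carries the isopropyl group and a hydrogen and is double-bonded to S5, S5 has the positive formal charge, and O1 on S5 has the negative one. The other is `C1CC1[C:6]#[CH:9]`: a triple bond between C6 and C9, with the cyclopropyl ring on C6 and a hydrogen on C9.

The three atoms C8, S5 and O1 add across that triple bond, and each of the two ends, C8 and O1, takes one alkyne carbon. The result is a ring of five atoms: C8, S5, O1 and the two alkyne carbons. In both products C8-S5 drops to a single bond and C6-C9 drops to a double bond.

What differs is which alkyne carbon goes to which end. On the substituted carbon at oxygen path, `CC(C)/[CH:8]=[S+:5]/[O-:1].C1CC1[C:6]#[CH:9]>>CC(C)[C@@H:8]1[S:5][O:1][C:6](C2CC2)=[CH:9]1`, C8-C9 forms and O1-C6 forms. The product is `CC(C)[C@H:8]1[CH:9]=[C:6](C2CC2)[O:1][S:5]1`, with C6 and its cyclopropyl ring bonded to O1 and the unsubstituted C9 bonded to C8. On the substituted carbon at carbon path, `CC(C)/[CH:8]=[S+:5]/[O-:1].C1CC1[C:6]#[CH:9]>>CC(C)[C@H:8]1[S:5][O:1][CH:9]=[C:6]1C1CC1`, C8-C6 forms and O1-C9 forms. The product is `CC(C)[C@H:8]1[S:5][O:1][CH:9]=[C:6]1C1CC1`, with C6 and its ring bonded to C8 and C9 bonded to O1. At both transition states the reacting atoms form a ring of five atoms.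

Definitions for later: by bond order is meant the Wiberg bond order in the IAO basis, by charge the IAO charge, at B3LYP-D3(BJ)/def2-SVP. Three questions are open. Which orientation has the lower barrier? Where do the two new bonds stand at each transition state? How is charge spread over O1 and the alkyne carbons there?

Starting with what the paths share, the transition state is early in both paths. The two paths are about the same in the mean share of their change in bond order that the two forming bonds have made and the charge on C8, all at the transition state.

Now the balance between the two new bonds, path by path. Which one has come further on each? C8-C9 is further along than O1-C6 at the transition state of the substituted carbon at oxygen path. On the other orientation, C8-C6 and O1-C9 are about equally far along at the transition state of the substituted carbon at carbon path. The synchronicity at the transition state of the substituted carbon at oxygen path, 0.69, is smaller than that at the transition state of the substituted carbon at carbon path, 0.94.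

Now the energies. Energies are given in electronic energy at ωB97M-V/def2-TZVP//B3LYP-D3(BJ)/def2-SVP in the gas phase, unless something else is named, and a barrier is counted from the separated molecules. Setting the two saddle points side by side, from the substituted carbon at carbon path to the substituted carbon at oxygen path the barrier in electronic energy above the separated molecules at ωB97M-V/def2-TZVP//B3LYP-D3(BJ)/def2-SVP in the gas phase goes down by 2.8 kcal/mol, from 23.4 kcal/mol to 20.6 kcal/mol. The substituted carbon at oxygen path is favoured over the substituted carbon at carbon path, of the paths computed. For the two ring products, the reaction energy in electronic energy between the separate, relaxed molecules of the two sides at ωB97M-V/def2-TZVP//B3LYP-D3(BJ)/def2-SVP in the gas phase on the substituted carbon at carbon path, -51.8 kcal/mol, is higher than that on the substituted carbon at oxygen path, -54.3 kcal/mol. A second pair of barriers comes from the energies of the geometry calculation itself: the barrier in electronic energy above the separated molecules at B3LYP-D3(BJ)/def2-SVP in the gas phase on the substituted carbon at oxygen path, 10.4 kcal/mol, is lower than that on the substituted carbon at carbon path, 12.7 kcal/mol.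

Back to the transition states, and to the atoms making the new bonds. On the substituted carbon at oxygen path C9 meets C8 and C6 meets O1. The calculation has -0.26 e on C9 at the transition state of the substituted carbon at oxygen path and 0.05 e on C6. On the substituted carbon at carbon path C6 meets C8 and C9 meets O1. Here the optimised structure has -0.08 e on C6 at the transition state of the substituted carbon at carbon path and -0.13 e on C9. That leaves the oxygen end of the three-atom unit, present on both paths. The charge on O1 at the transition state of the substituted carbon at carbon path, -0.69 e, is more positive than that at the transition state of the substituted carbon at oxygen path, -0.75 e.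

Does the charge on O1 at the transition state go along with the barrier in this pair?

In this pair the lower barrier in electronic energy above the separated molecules at ωB97M-V/def2-TZVP//B3LYP-D3(BJ)/def2-SVP in the gas phase goes with the more negative charge on O1 at the transition state.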